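`[H]/N=[C:9]([C:6](N)=O)/[C:10](N)=[CH:11]/N>>N=[C:9]=[C:10](N)[CH:11](N)[C:6](N)=O` is the first reaction, `C[n:4]1cc[cH:5][cH:2]1>>C[N:4]1[CH+]C=[C-:5][CH2:2]1` the second.

The first reaction starts from one open-chain molecule, `[H]/N=[C:9]([C:6](N)=O)/[C:10](N)=[CH:11]/N`. Its backbone is a chain of three carbon atoms, C9, C10 and C11. C9 is the carbon of an imine whose nitrogen carries one hydrogen, and C9 also holds the carbonyl carbon C6 of a primary carboxamide group. C10 bears an amino group and is drawn with a double bond to C11; C11 bears a second amino group and one hydrogen. The molecule is an imine joined by a single bond to a diaminoalkene, with the amide attached at the imine carbon. One bond breaks and one forms. C6-C9 breaks and C6-C11 forms. The whole carboxamide group passes from one end of the three-carbon chain to the other end. In the same step C9-C10 rises to a double bond and C10-C11 drops to a single bond. The reacting atoms C6, C9, C10 and C11 form a ring of four at the transition state. The product `N=[C:9]=[C:10](N)[CH:11](N)[C:6](N)=O` holds two things that are new: a ketenimine unit, in which C9 is doubly bonded both to its nitrogen and to C10, and a saturated carbon C11 that now carries an amino group, a hydrogen and the carboxamide group. Every atom bonded to hydrogen keeps its hydrogens: the drawing counts eight bonds to hydrogen on each side, seven to nitrogen and one to C11. All barriers here stand at ωB97M-V/def2-TZVP on geometries from B3LYP-D3(BJ)/def2-SVP in the gas phase; each barrier is counted from the minimum at the reactant end of the path. Zero-point and thermal terms come from a frequency calculation at B3LYP-D3(BJ)/def2-SVP, at 298.15 K. The first reaction's barrier in kcal/mol: electronic energy 73.3; with zero-point energy 70.7; enthalpy 70.4; free energy (harmonic, 1 atm) 71.2; free energy (low modes after Grimme, 1 M) 71.1.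

The second reaction starts from `C[n:4]1cc[cH:5][cH:2]1`, a pyrrole with a methyl group on the ring nitrogen N4. The ring has five members, one nitrogen and four carbons. C2 is one of the two carbons next to N4, and C5 is the ring carbon next to C2 on the side away from nitrogen. Each of the two bears one hydrogen at the start; the hydrogen on C5 is H5. C5-H5 breaks and C2-H5 forms: the hydrogen steps from one ring carbon to the adjacent one. Three of the named atoms, H5, C2 and C5, form a ring at the transition state, and N4 stands outside it. In the product `C[N:4]1[CH+]C=[C-:5][CH2:2]1` C2 is a methylene carbon with two hydrogens, and both of its ring bonds are drawn single. C5 has given up its hydrogen and is drawn with a formal negative charge and a double bond to its other carbon neighbour; the other carbon next to N4 is drawn with a formal positive charge. Separated formal charges are new in the product. Seven bonds to hydrogen are drawn on each side, three in the methyl group and four on the ring carbons. The second reaction's barrier in kcal/mol: electronic energy 73.6; with zero-point energy 70.4; enthalpy 70.4; free energy (harmonic, 1 atm) 70.0; free energy (low modes after Grimme, 1 M) 70.3. Moving the standard state from 1 atm to 1 M leaves both free-energy barriers as they are: in each reaction one species goes in and one saddle point comes out. The low modes' treatment after Grimme moves the first reaction's barrier by about -0.2 and the second's by about +0.2 kcal/mol in the last step, apart from the standard state.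

Read off the drawings, the two reactions share several features. Each is a rearrangement within one molecule, each exchanges one broken bond for one new bond, and in each the migrating group ends on a carbon that becomes saturated. Elsewhere they part. The first reaction takes place in an open chain with four nitrogen atoms and one oxygen, the second in a five-membered ring with one nitrogen. In the first reaction the group in transit is a carboxamide group bound through carbon, and it crosses from one end of a three-carbon chain to the other; in the second reaction it is a single hydrogen atom that goes to the adjacent carbon. The first product is drawn with neutral atoms throughout, the second product with one formal positive and one formal negative charge. Seven of the eight bonds to hydrogen lie on nitrogen in the first reaction, and all seven lie on carbon in the second. By the lists of bonds that form or break, in the second reaction a hydrogen is among the atoms whose bonds form or break, in the first reaction none is; both start from one molecule and end as one. For the carboxamide shift, among the 2,894 reactions from one molecule with no hydrogen among the atoms whose bonds form or break, whose changing bonds close a ring of four, the zero-point step has a median of -1.9 and its first and last tenth at -3.3 and -0.8 kcal/mol: the first reaction's, -2.6 kcal/mol, lies between these two tenths. In the hydrogen shift from C5 to C2, -3.2 kcal/mol is the second reaction's zero-point step; the 830 reactions from one molecule, where a hydrogen goes from carbon to carbon, have a median of -3.7, with the first tenth at -5.2 and the last at -2.7 kcal/mol: it lies between the two tenths. Taking the hydrogen shift and the carboxamide shift in turn, adding zero-point energy moves the second reaction's barrier by -3.2 and the first reaction's by -2.6 kcal/mol: the second reaction's step is the lower by 0.6 kcal/mol. Bonds to hydrogen can be counted off both drawings, and in the calculation above 2,500 cm-1 the first reaction has eight modes in the reactant and eight at the saddle point, the second seven and six; in both the first count equals the number of bonds to hydrogen atoms. The bond C5-H5 breaks in the pyrrole, and of the two zero-point steps the modes above 2,500 cm-1 give -1.0 in the first reaction and -4.8 kcal/mol in the second, 3.8 kcal/mol apart, the lower in the second reaction; all other modes together give -1.6 in the first and +1.6 kcal/mol in the second. As in 79 of 100 pairs of this kind, the reaction with a hydrogen among the atoms whose bonds form or break has the lower zero-point step. The modes above 2,500 cm-1 are the stretches of the bonds to hydrogen; in the second reaction the hydrogen whose bond breaks has no such stretch at the saddle point, and that stretch's zero-point energy comes off the barrier. For the carboxamide shift and the hydrogen shift side by side, the two barriers lie within 1.0 kcal/mol of each other at both ends of the series, in electronic energy and in free energy (low modes after Grimme, 1 M).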